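`C/[N+:7]([O-:9])=[CH:6]/c1cccc(Cl)c1.FC(F)(F)[C:4]#[CH:5]`

Two bonds have to be made, C6-C5 and O9-C4, and nothing on the drawing has to be broken outright. C6-N7 drops to a single bond, and C5-C4, a triple bond in the starting material, drops to a double bond. N7 and O9 stay joined throughout.

One partner is the nitrone `C/[N+:7]([O-:9])=[CH:6]/c1cccc(Cl)c1`. Its nitrogen, N7, carries the formal positive charge and a methyl group. It is bonded to O9, which carries the formal negative charge, and to C6 by the double bond. C6 bears one hydrogen and a benzene ring, with a chlorine meta to the point of attachment. The other partner is `FC(F)(F)[C:4]#[CH:5]`, a terminal alkyne with a trifluoromethyl group on C4 and one hydrogen on C5. Three atoms of the nitrone, C6, N7 and O9, and the two alkyne carbons, C4 and C5, are the ones that react.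

The product is `C[N:7]1[O:9][C:4](C(F)(F)F)=[CH:5][C@@H:6]1c1cccc(Cl)c1`, which contains a five-membered ring. Going round it from the nitrogen, the atoms run N7, O9, C4, C5, C6 and back to N7. The drawing joins the oxygen end of the nitrone to the alkyne carbon that bears the trifluoromethyl group, and the carbon end of the nitrone to the alkyne carbon that bears hydrogen. The methyl group stays on N7, and both formal charges are gone from the drawing. The trifluoromethyl group sits on C4, next to the ring oxygen, and C5 keeps its hydrogen. C6 is now a stereocentre, with its hydrogen, the chlorophenyl ring, N7 and C5 around it. The chlorine stays where it was on the benzene ring.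

A card of this reaction's class is counted over 34 reactions that we have computed ourselves, each with a path that joins its two ends; each is, as drawn, a 1,3-dipolar cycloaddition of a nitrone to an alkyne; all of them vary in the group on the nitrone's carbon and in the group on the triple bond. Energies are electronic energies at ωB97M-V/def2-TZVP//B3LYP-D3(BJ)/def2-SVP in the gas phase; a barrier counts from the separated molecules. Eight of ten barriers of the card lie between 8.3 kcal/mol and 14.9 kcal/mol; the median is 10.7 kcal/mol. As an estimate for a member left out, the median of the others has a mean absolute error of 1.8 kcal/mol; for 65% of the members it lies within two kcal/mol. The card's estimate for this reaction, made without it, comes to 10.7 kcal/mol. Its calculated barrier is 10.7 kcal/mol. This barrier lies inside the span in which eight of ten of the card's barriers lie. The estimate came out exactly right, to the tenth; the card's mean error is 1.8 kcal/mol. At the saddle point, C6-C5: between 2.05 Å and 2.23 Å in eight of ten of the card's reactions, 2.17 Å by the card's estimate, 2.21 Å in the calculation; O9-C4: between 2.03 Å and 2.27 Å in eight of ten of the card's reactions, 2.11 Å by the card's estimate, 2.03 Å in the calculation. The saddle point is early, judged by how far the bond changes have come.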